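The bonds to account for stand in the reaction as drawn: `c1cc(Br)cc(c1)[C:8](N(c1c(C)cccc1C)C(CCl)=O)=[CH2:9].C[CH:4]C>>c1(cccc(c1)Br)[C:8](N(C(CCl)=O)c1c(cccc1C)C)[CH2:9][CH:4](C)C`. One new bond has to be made, C9-C4, and the drawing shows no bond broken outright. C9-C8 falls to a single bond. What happens here is an attack of a carbon radical on the methylene end of a vinyl arene.

What sits on the reacting atoms? C9 is a methylene carbon, bearing two hydrogens and joined to C8. C8 carries a phenyl ring with a bromine on it and also a nitrogen. That nitrogen bears a chloroacetyl group and a phenyl ring with two methyl groups. C4 is the radical carbon of the isopropyl radical, with two methyl groups on it. In the product as drawn, the radical centre is C8.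

Three things have to be known before anything can be said about this step. How far apart are C9 and C4 in the transition state? What has become of C9-C8 there? And what does the step cost in energy?

For the double bond as drawn, the calculation yields C9-C8 at 1.33 Å at the path's start. The saddle point shows C9-C4 measuring 2.33 Å at the saddle point and a C9-C8 distance of 1.35 Å at the saddle. The finished single bonds show C9-C4 measuring 1.55 Å at the end of the path and a C9-C8 distance of 1.50 Å in the path's last minimum.

Energies need a stated convention; here it is the setting: gas-phase electronic energy, with barriers measured from the two partners' complex. Energies and geometries come from OrbMol v2, a neural network potential.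

How high is the climb? The calculation puts the step at a 4.2 kcal/mol barrier. And where does the step finish? It comes out with a -32.6 kcal/mol reaction energy from one end of the path to the other. The barrier counts from a single arrangement and conformer of the partners, and a lower one may exist. The potential was built to copy ωB97M-V with def2-TZVPD.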